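`C[C:7](C#N)=[N+:5]=[N-:9].[CH:8]#[CH:1]`

Look at the ring of five atoms in which the bonds change at the saddle point: C7, N5 and N9 from one molecule, C1 and C8 from the other. You can trace it yourself in the labelled reaction, `C[C:7](C#N)=[N+:5]=[N-:9].[CH:8]#[CH:1]>>C[C@:7]1(C#N)[N:5]=[N:9][CH:1]=[CH:8]1`.

Who brings what? The diazo compound `C[C:7](C#N)=[N+:5]=[N-:9]` carries a methyl group and a cyano group on C7, then N5 with a formal positive charge, then the terminal N9 with a formal negative charge. The partner is the alkyne `[CH:8]#[CH:1]`, with a hydrogen on each carbon. Which bonds are new? C7-C8 forms, and N9-C1 forms, so a ring closes. What of the bonds already present? C7-N5 drops to a single bond, and the triple bond C8-C1 is drawn as a double bond in the product `C[C@@:7]1(C#N)[CH:8]=[CH:1][N:9]=[N:5]1`. Both formal charges are gone in that product, and C7 now holds four different neighbours.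

That is as much as the drawings tell you. Now the questions that need energies. How high is the saddle point above the two molecules? How does that number differ when another level is applied to the same structures? You need a convention before any number, and here it is: what follows is electronic energy at B3LYP-D3(BJ)/def2-SVP in the gas phase wherever nothing else is named, with each barrier counted from the separated molecules. The saddle point and the minima on both sides were optimised at that level, and every other level you meet below is a single point on those structures.

Start with the geometry's own level. The climb comes out as a barrier of 13.1 kcal/mol in electronic energy above the separated molecules at B3LYP-D3(BJ)/def2-SVP in the gas phase. And the other side of the step? The calculation finds a reaction energy of -48.7 kcal/mol in electronic energy between the separate, relaxed molecules of the two sides at B3LYP-D3(BJ)/def2-SVP in the gas phase.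

Next take the level closest in name. It yields a barrier of 16.5 kcal/mol in electronic energy above the separated molecules at B3LYP/6-31G(d)//B3LYP-D3(BJ)/def2-SVP in the gas phase. What is the shift? Set against B3LYP-D3(BJ)/def2-SVP, B3LYP/6-31G(d)//B3LYP-D3(BJ)/def2-SVP raises the barrier, counted from the separated molecules, by 3.4 kcal/mol, both in electronic energy in the gas phase. For the whole step this level has a reaction energy of -48.7 kcal/mol in electronic energy between the separate, relaxed molecules of the two sides at B3LYP/6-31G(d)//B3LYP-D3(BJ)/def2-SVP in the gas phase.

Keep that basis set in the name and move on. Now you read a barrier of 14.6 kcal/mol in electronic energy above the separated molecules at M06-2X/6-31G(d)//B3LYP-D3(BJ)/def2-SVP in the gas phase. Against the starting level, set against B3LYP-D3(BJ)/def2-SVP, M06-2X/6-31G(d)//B3LYP-D3(BJ)/def2-SVP raises the barrier, counted from the separated molecules, by 1.6 kcal/mol, both in electronic energy in the gas phase. The step itself comes with a reaction energy of -55.8 kcal/mol in electronic energy between the separate, relaxed molecules of the two sides at M06-2X/6-31G(d)//B3LYP-D3(BJ)/def2-SVP in the gas phase.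

One level remains. Take its reaction energy before its barrier this time: the computed value is a reaction energy of -55.0 kcal/mol in electronic energy between the separate, relaxed molecules of the two sides at PBE0-D3(BJ)/def2-TZVP//B3LYP-D3(BJ)/def2-SVP in the gas phase. For the climb you get a barrier of 13.6 kcal/mol in electronic energy above the separated molecules at PBE0-D3(BJ)/def2-TZVP//B3LYP-D3(BJ)/def2-SVP in the gas phase. And the shift? Set against B3LYP-D3(BJ)/def2-SVP, PBE0-D3(BJ)/def2-TZVP//B3LYP-D3(BJ)/def2-SVP moves the barrier, counted from the separated molecules, by 0.5 kcal/mol, which counts as about the same, both in electronic energy in the gas phase.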